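`CC/[CH:3]=[N+:8](\C)[CH2-:5].C[C:2]#[C:6]Br`

On first seeing the structures, the forecaster thought of a ring closure in which both new bonds would be made in one pass. The ring in the product has five members, made up of C3, N8 and C5 from one molecule and C2 and C6 from the other. C3-C2 forms and C5-C6 forms.

The forecaster reasoned that the two ends of the three-atom piece would differ. It reasoned that C5, a bare methylene end, would be open and would carry the greater push toward the alkyne. C3 carries an ethyl group, and the forecaster thought that this should hamper it and trim its share. On the alkyne, the forecaster argued that the bromine on C6 would pull electrons away and make that carbon the keener taker. The forecaster judged that the methyl group on C2 would feed electrons in and add size. From this the forecaster concluded that C5-C6 should be the tighter contact at the saddle point, and that C3-C2 should be the looser one.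

For the barrier, the forecaster pictured a reactive three-atom partner meeting an alkyne that would be only mildly willing. It reasoned that bending the alkyne and giving up the spread-out charge would cost something, while the forecaster thought the two new carbon-carbon bonds would pay much of that back. The forecaster expected a climb of middling height. The forecaster assumed that the ring closure would release a great deal of heat, so it expected a transition state that would still look like the starting pair.

Now to the names used from here on: partner A is `[CH2-:5]/[N+:8](C)=[CH:3]/CC`, which bears C3, C5 and N8, and partner B is `C[C:2]#[C:6]Br`, which bears C2 and C6. The optimised saddle point has the reacting atoms in a ring of five atoms and a single imaginary frequency of 169i cm-1. At the ethyl-bearing end it shows a C3-C2 distance of 2.80 Å at the transition state. The forecast of 2.50 Å for C3-C2 is 0.30 Å shorter than the calculated value. At the methylene end the same structure has a C5-C6 distance of 2.66 Å. On that contact, the forecast of 2.25 Å for C5-C6 is 0.41 Å shorter than the calculated value.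

How far has bonding come at these distances? A word on the measure: the bond orders are of Wiberg's kind, in the IAO basis and the charges are IAO charges, at B3LYP-D3(BJ)/def2-SVP. In these terms C3-C2 has covered 10% of the way to its product bond order at the transition state, and C5-C6 has covered 12% of the way to its product bond order. The alkyne keeps a bond order of 2.65 for C2-C6. Some charge has moved across, for partner A has given up 0.12 e of charge at the transition state. As to where the saddle point lies on the way, the blind forecast that the transition state would be early holds: the transition state is early.

That leaves the energies. Their convention is this: barriers are counted from the separated molecules; unless something else is named they are given in enthalpy, in the gas phase, at ωB97M-V/def2-TZVP//B3LYP-D3(BJ)/def2-SVP. For the whole ring closure the calculation finds a -96.3 kcal/mol reaction energy in enthalpy between the separate, relaxed molecules of the two sides at ωB97M-V/def2-TZVP//B3LYP-D3(BJ)/def2-SVP in the gas phase. The plain functional in the small basis gives a barrier of 4.2 kcal/mol in enthalpy above the separated molecules at B3LYP/6-31G(d)//B3LYP-D3(BJ)/def2-SVP in the gas phase. The reference treatment arrives at a barrier of -0.4 kcal/mol in enthalpy above the separated molecules at ωB97M-V/def2-TZVP//B3LYP-D3(BJ)/def2-SVP in the gas phase. The blind forecast of 13.0 kcal/mol for the barrier in enthalpy above the separated molecules at ωB97M-V/def2-TZVP//B3LYP-D3(BJ)/def2-SVP in the gas phase lies 13.4 kcal/mol over the calculated value.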